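Let us start with what is on the board. The dipole is `C[CH:9]=[N+:4]=[N-:3]`: C9 bears a methyl group and a hydrogen, and is joined to N4, which is joined to the terminal N3. The alkene partner is `C/[CH:5]=[CH:8]/C=O`: C5 bears a methyl group, and C8 bears the formyl group. In the product `C[C@H:5]1[C@H:9](C)[N:4]=[N:3][C@@H:8]1C=O` the C9-C5 bond forms and the N3-C8 bond forms, so a ring closes. The C5-C8 bond drops to a single bond, and so does the C9-N4 bond. At the transition state the reacting atoms form a ring of five atoms, and the formyl group's carbonyl is s-cis to the C5-C8 bond.

How high would we put the climb from the drawing alone? The forecaster reasoned that the formyl group makes the alkene a willing partner for the dipole. It reasoned that the methyl group on the dipole carbon should make that carbon a better nucleophile. Against this, the forecaster thought that the two methyl groups at the new carbon-carbon bond would get in each other's way, and that the s-cis arrangement would add some cost. For the reaction energy, the forecaster argued that trading two pi bonds for two sigma bonds should release a good deal of energy. It expected the puckered, substituted ring and the lost conjugation of the formyl group with the alkene to take some of that back.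

Now we need an energy, and a convention: what follows is electronic energy at ωB97M-V/def2-TZVP on geometries from B3LYP-D3(BJ)/def2-SVP in the gas phase wherever nothing else is named, with each barrier counted from the separated molecules. For our saddle point we write on the board a barrier in electronic energy above the separated molecules at ωB97M-V/def2-TZVP//B3LYP-D3(BJ)/def2-SVP in the gas phase that comes to 7.9 kcal/mol. The blind forecast of 13.0 kcal/mol for the barrier in electronic energy above the separated molecules at ωB97M-V/def2-TZVP//B3LYP-D3(BJ)/def2-SVP in the gas phase came out 5.1 kcal/mol too high. On the other side of the hill stands a reaction energy of -36.1 kcal/mol in electronic energy between the separate, relaxed molecules of the two sides at ωB97M-V/def2-TZVP//B3LYP-D3(BJ)/def2-SVP in the gas phase. About that quantity, the blind forecast of -38.0 kcal/mol for the reaction energy in electronic energy between the separate, relaxed molecules of the two sides at ωB97M-V/def2-TZVP//B3LYP-D3(BJ)/def2-SVP in the gas phase came out 1.9 kcal/mol too low, which counts as a hit.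

From where do we count? The two partners form a complex on the way in, and starting there the calculation finds a barrier in electronic energy above the complex of the two partners at ωB97M-V/def2-TZVP//B3LYP-D3(BJ)/def2-SVP in the gas phase that comes to 11.4 kcal/mol. At the level of the geometries themselves, counted from the complex of the two partners the barrier in electronic energy at B3LYP-D3(BJ)/def2-SVP in the gas phase is 6.0 kcal/mol higher than counted from the separated molecules. One caution: in a basis of this size each partner borrows the other's basis functions once the two are close, which lowers the complex and the transition state by a few kcal/mol against the separated molecules (basis-set superposition).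

Next we keep the geometries and change the level: on the geometries optimised at B3LYP-D3(BJ)/def2-SVP, the saddle point's and those of the minima on both sides, the barrier in electronic energy above the separated molecules in the gas phase comes to 3.8 kcal/mol at B3LYP-D3(BJ)/def2-SVP, 8.8 kcal/mol at M06-2X/def2-TZVP, 6.6 kcal/mol at ωB97X-D/def2-SVP, 9.7 kcal/mol at ωB97X-D/def2-TZVP and 7.9 kcal/mol at ωB97M-V/def2-TZVP. Against the geometry's own level, going from B3LYP-D3(BJ)/def2-SVP to ωB97X-D/def2-SVP//B3LYP-D3(BJ)/def2-SVP, in electronic energy in the gas phase, raises the barrier, counted from the separated molecules, by 2.8 kcal/mol. With another functional, going from B3LYP-D3(BJ)/def2-SVP to M06-2X/def2-TZVP//B3LYP-D3(BJ)/def2-SVP, in electronic energy in the gas phase, raises the barrier, counted from the separated molecules, by 5.0 kcal/mol. Then again, going from B3LYP-D3(BJ)/def2-SVP to ωB97X-D/def2-TZVP//B3LYP-D3(BJ)/def2-SVP, in electronic energy in the gas phase, raises the barrier, counted from the separated molecules, by 5.9 kcal/mol.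

The medium comes at the end. For one continuum, going from the gas phase to a conductor-like polarizable continuum model of toluene at B3LYP-D3(BJ)/def2-SVP, in electronic energy, moves the barrier, counted from the separated molecules, by 0.4 kcal/mol, which counts as about the same. For the other, going from the gas phase to a conductor-like polarizable continuum model of acetonitrile at B3LYP-D3(BJ)/def2-SVP, in electronic energy, moves the barrier, counted from the separated molecules, by 0.7 kcal/mol, which counts as about the same.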